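I start at the reactant end, with the two molecules as drawn: `C[c:3]1[n:11][n:1][cH:5][n:8][n:10]1` and `CS(=O)(=O)[C:9](C)=[CH2:6]`. The first is a six-membered ring of four nitrogens and two carbons. C3 carries a methyl group. C5 carries a hydrogen. The nitrogens sit in pairs, N11 next to N1 and N8 next to N10. The second molecule is an alkene. C9 bears a methyl group and a methylsulfonyl group. C6 is a methylene end.

Now I look at the other end of the arrow: `CS(=O)(=O)[C@:9]1(C)[C@:3]2(C)[N:11]=[N:1][C@@H:5]([N:8]=[N:10]2)[CH2:6]1`. I read off what has to change. Two bonds form, C3-C9 and C5-C6. C3 and C5 stand opposite each other in the ring, so the alkene ends up bridging them. C9-C6 drops to a single bond. N10-N8 rises to a double bond. N11-N1 rises to a double bond. C3-N10 drops to a single bond. N8-C5 drops to a single bond. C3-N11 drops to a single bond. N1-C5 drops to a single bond. The product keeps all four nitrogens. Three bridges now link C3 and C5: N11 with N1, N10 with N8, and C9 with C6. C3 keeps its methyl group, and C5 keeps its hydrogen.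

That settles the drawing. Three questions stay open. Where on the path does the transition state lie? How high is the barrier? Do C3-C9 and C5-C6 change together or one after the other?

I fix my terms now. What follows is electronic energy at B3LYP-D3(BJ)/def2-SVP in the gas phase wherever nothing else is named, with each barrier counted from the complex of the two partners. Bond orders are Wiberg bond orders in the IAO basis.

I go to a point on the climb. I look at two pairs of atoms, C3 with C9 and C5 with C6, and I note the energy there. At 24% of the stretch of the path in which the bonds change the electronic energy at B3LYP-D3(BJ)/def2-SVP in the gas phase is 15.4 kcal/mol above the complex of the two partners, with C3-C9 at 2.59 Å (bond order 0.10), C5-C6 at 2.34 Å (0.14).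

Next I look for the top of the path. The transition state lies at 49% of the stretch of the path in which the bonds change. Judged by how far the bond changes have come, the transition state is early.

How high is that top? The climb comes out as a barrier of 20.9 kcal/mol in electronic energy above the complex of the two partners at B3LYP-D3(BJ)/def2-SVP in the gas phase. Beside it I set a barrier of 24.1 kcal/mol in electronic energy above the complex of the two partners at ωB97M-V/def2-TZVP//B3LYP-D3(BJ)/def2-SVP in the gas phase.

Now I take up the question of the two new bonds. Along the path the bonds change in one stage. I read each new bond on its own. C3-C9 is half changed at 64% of the stretch of the path in which the bonds change. C5-C6 is half changed at 52% of that stretch.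

I finish at the product end of the stretch. I look at the same two pairs of atoms once more, and at the energy. At 100% of the stretch of the path in which the bonds change the electronic energy at B3LYP-D3(BJ)/def2-SVP in the gas phase is 6.2 kcal/mol below the complex of the two partners, with C3-C9 at 1.75 Å (bond order 0.84), C5-C6 at 1.57 Å (0.93).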